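A: The step as drawn is `c1ccc(cc1)COc1ccc(cc1)Nc1nc2c(non2)n[c:4]1[O-:7].[CH3:8][Cl:1]>>c1cc(COc2ccc(Nc3nc4nonc4n[c:4]3[O:7][CH3:8])cc2)ccc1.[Cl-:1]`. O7 carries the formal negative charge and is bonded to C4, a ring carbon flanked by a ring nitrogen and by the ring carbon that bears the aryl amino group. C8 is a methyl carbon with three hydrogens and Cl1.

B: So the methyl carbon changes partners, with O7 on one side and Cl1 on the other?

A: Yes. O7-C8 forms and C8-Cl1 breaks, and the product side carries Cl1 as chloride. The change drawn is a substitution of halide by an aryloxide.

B: How long are those two bonds at the saddle point, and how far has each changed there?

A: Note that charges and Wiberg bond orders were taken from GFN2-xTB. The chloromethane shows a C8-Cl1 distance of 1.81 Å at the path's reactant end. Then comes O7-C8 at 1.86 Å and C8-Cl1 at 2.37 Å in the transition structure. On the other side of the drawing stands O7-C8 at 1.43 Å at the product end of the path.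

B: And the bond orders at that saddle point?

A: The calculation finds O7-C8 with a bond order of 0.46 in the transition state and C8-Cl1 with a bond order of 0.39.

B: The drawing shows O7-C4 as a single bond on both sides. What does the calculation have for it?

A: The optimised structure has O7-C4 with a bond order of 1.35.

B: Which partner gives electrons?

A: The substrate has given up charge at the saddle point, and the chloromethane has taken up charge at the transition state.

B: How high is the step?

A: The zero is the complex of both partners, in gas-phase free energy (low modes after Grimme, at 298 K and 1 atm), unless noted. The origin of both energies and geometries is OrbMol v2, a neural network potential. The step carries a barrier that comes to 25.3 kcal/mol. The path began from one initial conformer. The potential mimics ωB97M-V in def2-TZVPD.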